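In `CO[C@@]1(C)C[C@@H:6]2[N:2]=[N:1][C@@:8]1(C)[N:5]=[N:7]2>>CO[C@@]1(C)C[CH:6]=[N:2][N:1]=[C:8]1C.[N:7]#[N:5]`, C8 carries a methyl group and is bonded to a ring carbon bearing a methoxy group and another methyl group, while C6 carries one hydrogen and is bonded to a methylene group. The step drawn here, read from left to right, is a retro-Diels-Alder loss of dinitrogen from the bridged adduct of an azine and an alkene or allene. The reactant `CO[C@@]1(C)C[C@H:6]2[N:7]=[N:5][C@:8]1(C)[N:1]=[N:2]2` is a bicycle with C6 and C8 as its bridgeheads. Three bridges of two atoms each run between them: N1 and N2 joined by a double bond, N5 and N7 joined by a double bond, and the two carbons named above. C8-N5 breaks and N7-C6 breaks, and N5-N7 rises to a triple bond in the dinitrogen `N#N` that leaves. What is new in `CO[C@@]1(C)C[CH:6]=[N:2][N:1]=[C:8]1C` is a pair of carbon-nitrogen double bonds in a single six-membered ring: C8-N1 rises to a double bond at the methyl-bearing C8, C6-N2 rises to a double bond at the hydrogen-bearing C6, and N2-N1 drops to a single bond between them. In this class one molecule passes through the saddle point; level, geometries and harmonic frequencies: B3LYP-D3(BJ)/def2-SVP, gas phase; both barriers count from the reactant at its lowest located minimum. To the electronic barrier is added the change in zero-point energy, the energy that a molecule's vibrations keep even at absolute zero. For this step the calculation gives 9.9 kcal/mol in electronic energy and 8.0 kcal/mol with zero-point energy: its correction is -1.9 kcal/mol. 562 steps counted for the class: a median correction of -1.9 kcal/mol, four in five between -2.0 kcal/mol and -1.7 kcal/mol; this step's correction lies inside that range. Once 1.9 kcal/mol was taken off, the electronic barrier came within the margin, 0.2 kcal/mol, of the barrier with zero-point energy in at least four of five counted steps; estimate a further step likewise. Checked on this step itself: 8.0 kcal/mol from the rule, 8.0 kcal/mol from the calculation, a distance of 0.0 kcal/mol, inside the margin.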